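Start with the bonds that have to be made and those that change their order, and read them off the labelled atoms of this reaction: `CC[C:8]([CH:7]=[CH2:6])=[CH2:9].O=C1NC(=O)[CH:3]=[CH:2]1>>CC[C:8]1=[CH:7][CH2:6][C@@H:2]2C(=O)NC(=O)[C@@H:3]2[CH2:9]1`. As drawn, from left to right, this step is a Diels-Alder reaction.

What are the two molecules? On the left you have the diene `[CH2:6]=[CH:7][C:8](=[CH2:9])CC`, an open chain of four carbons, C6, C7, C8 and C9. Its double bonds are C6-C7 and C8-C9, and the single bond C7-C8 joins them. C6 and C9 are the two methylene ends, each with two hydrogens. C7 bears one hydrogen, and C8 bears an ethyl group. The partner is maleimide, `O=C1[CH:2]=[CH:3]C(=O)N1`, a five-membered ring of four carbons and one nitrogen, with a hydrogen on the nitrogen. Look at its double bond, C2-C3: each of these two carbons bears one hydrogen and is bonded to a carbonyl carbon.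

Which bonds are new? There are two: C6-C2 forms, and C9-C3 forms. Each joins a methylene end of the diene to one carbon of the double bond of maleimide. What happens to the old double bonds? C6-C7 drops to a single bond, C8-C9 drops to a single bond, and C2-C3 drops to a single bond. Meanwhile C7-C8 rises to a double bond. No bond breaks.

What is new in the product, `CC[C:8]1=[CH:7][CH2:6][C@@H:2]2C(=O)NC(=O)[C@@H:3]2[CH2:9]1`? You now have a six-membered carbon ring, fused to the five-membered imide ring at C2 and C3. Its one double bond lies between C7 and C8, with the ethyl group on C8, and C2 and C3 are now stereocentres, each bearing one hydrogen.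

Gas phase, electronic energies, barriers from the separated molecules; the geometries come from B3LYP-D3(BJ)/def2-SVP. This step's barrier reads 4.1 kcal/mol at B3LYP-D3(BJ)/def2-SVP and 8.0 kcal/mol at B3LYP-D3(BJ)/def2-TZVP, a move by +3.9 kcal/mol. For that change the class's median is +4.1 kcal/mol over 3,831 steps computed alike; eight of ten lie between +3.3 kcal/mol and +5.1 kcal/mol; this step lies inside that span. In eight of ten or more of these steps the class's median, added to the barrier at B3LYP-D3(BJ)/def2-SVP, gave the barrier at B3LYP-D3(BJ)/def2-TZVP to within 1.0 kcal/mol: on a next step of the class computed alike allow for that much. On this step itself 4.1 kcal/mol with the median added gives 8.2 kcal/mol, 0.2 kcal/mol from the 8.0 kcal/mol at B3LYP-D3(BJ)/def2-TZVP: within that allowance.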